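`C1CC1[C:1]([CH:7]=[CH2:3])=[CH2:5].N#C[C:6]#[C:2]C#N>>N#C[C:6]1=[C:2](C#N)[CH2:5][C:1](C2CC2)=[CH:7][CH2:3]1`

`CCC[C:1]([CH:7]=[CH2:3])=[CH2:5].N#C[C:6]#[C:2]C#N>>CCC[C:1]1=[CH:7][CH2:3][C:6](C#N)=[C:2](C#N)[CH2:5]1`

Read from left to right, both reactions drawn here are of one class: each is a Diels-Alder reaction with an alkyne as the dienophile.

The single change between the two structures is the group on C1: a cyclopropyl ring in the cyclopropyl member, an unbranched chain of three carbons in the propyl member. The rest of the two drawings is identical. Each diene is a chain of four carbons, C5, C1, C7 and C3, with the double bonds C1-C5 and C3-C7 joined through the single bond C7-C1; C5 and C3 are its methylene ends. The partner in both reactions is the same alkyne, with the triple bond C6-C2 and one cyano group on each of C6 and C2. Two bonds form in each reaction: C3-C6 and C5-C2. No bond breaks. C1-C5 drops to a single bond, C3-C7 drops to a single bond, C7-C1 rises to a double bond, and C6-C2 is a double bond in the product. The changed group sits on an inner carbon of the diene: C1 forms no new bond, and it stands directly next to C5, which does. Each product is a six-membered carbon ring with the ring double bonds C6-C2 and C7-C1, cyano groups on C6 and C2, and the cyclopropyl or propyl group on C1.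

The zero of both barriers is the separated molecules; one set of geometries, from B3LYP-D3(BJ)/def2-SVP, serves both levels; the barriers are given in electronic energy, in the gas phase; gaps of 1.0 kcal/mol or less are left uncalled. For the cyclopropyl member the barrier at B3LYP/def2-SVP is 17.5 kcal/mol, for the propyl member it is 18.8 kcal/mol: the cyclopropyl member has the lower barrier, by 1.3 kcal/mol. The cyclopropyl member's barrier stands at 8.8 kcal/mol and the propyl member's at 8.7 kcal/mol at B3LYP-D3(BJ)/def2-SVP, a gap of 0.1 kcal/mol: too close to call. Going from B3LYP/def2-SVP to B3LYP-D3(BJ)/def2-SVP, the barrier of the cyclopropyl member moves by -8.7 kcal/mol, that of the propyl member by -10.1 kcal/mol; with its sign, as the propyl member's barrier less the cyclopropyl member's, the gap reads +1.3 kcal/mol and then -0.1 kcal/mol: a move of 1.4 kcal/mol. With 67 pairs of 89 reactions of this class counted, the median size of a barrier's move is 8.7 kcal/mol, that of a gap's move 0.3 kcal/mol; 0.9 kcal/mol or less is the move of eight gaps in ten; where the gap is called at B3LYP/def2-SVP, in 44 pairs, the order holds at B3LYP-D3(BJ)/def2-SVP in 41, turns in none and is too close to call in 3; this pair is one of those counted. With a further pair of the class in view, the gap at B3LYP/def2-SVP stands for the gap at B3LYP-D3(BJ)/def2-SVP, give or take 0.9 kcal/mol in eight cases of ten; against a gap's 0.3 kcal/mol, a barrier's own median move is 8.7 kcal/mol: twice as much or more; what is counted is what the change of level does to a pair's gap, not the error of either level. Worked on this pair: a move of 1.4 kcal/mol, beyond the allowance of 0.9 kcal/mol; the order of the two is called at B3LYP/def2-SVP and too close to call at B3LYP-D3(BJ)/def2-SVP.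

How often such an estimate holds was counted on some computed cases of the class; for further cases it may hold less often.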